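`C=CC[N+:5](=[CH2:1])[O-:3].N#C[C:7](C#N)=[CH2:6]`

The reaction as drawn carries an allyl group on N5 of the nitrone and two cyano groups on C7 of the alkene: `C=CC[N+:5](=[CH2:1])[O-:3].N#C[C:7](C#N)=[CH2:6]>>C=CC[N:5]1[CH2:1][C:7](C#N)(C#N)[CH2:6][O:3]1`. The step drawn here, read from left to right, is a 1,3-dipolar cycloaddition of a nitrone to an alkene.

The nitrone brings three reacting atoms. N5 bears the formal positive charge and is double-bonded to C1; it is also single-bonded to O3, which bears the formal negative charge. C1 is a methylene end with two hydrogens and no other substituent. The remaining substituent on N5 is the allyl group, joined through its methylene carbon. The carbon-carbon double bond of that group is absent from the bonds that change, and it passes into the product as it stands.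

The alkene brings two reacting atoms, C6 and C7, joined by a double bond. C6 is a methylene end with two hydrogens. C7 has no hydrogen and bears both cyano groups, which also pass unchanged into the product.

Two bonds form: C1-C7, between the methylene end of the nitrone and the cyano-bearing carbon of the alkene, and O3-C6, between the oxygen of the nitrone and the methylene end of the alkene. C1-N5 drops to a single bond, and C7-C6 drops to a single bond. N5-O3 is drawn as a single bond on both sides of the reaction. At the saddle point the reacting atoms form a ring of five atoms.

The product, `C=CC[N:5]1[CH2:1][C:7](C#N)(C#N)[CH2:6][O:3]1`, holds a new five-membered ring in which nitrogen and oxygen are directly bonded. The formal charges of N5 and O3 are gone, and C7 is now a saturated ring carbon bearing both cyano groups.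

On geometries from B3LYP-D3(BJ)/def2-SVP throughout: electronic energies in the gas phase, with barriers from the complex of the two partners. The barriers here count from the complex to which the two molecules first bind: at B3LYP-D3(BJ)/def2-SVP it lies 13.5 kcal/mol below them, and from them the barrier would read -6.2 kcal/mol, a negative number. The depth of the complex is no sharp number here: in a double-zeta basis close partners borrow each other's basis functions, and that lowers both the complex and the transition state by a few kcal/mol against the separated molecules. This step's barrier reads 7.3 kcal/mol at B3LYP-D3(BJ)/def2-SVP and 7.1 kcal/mol at ωB97M-V/def2-TZVP, a move by -0.2 kcal/mol. The class's own record, 386 steps computed alike: a median move of +2.8 kcal/mol, eight of ten from +1.4 kcal/mol to +4.1 kcal/mol: this step lies under the lower end of that span. In eight of ten or more of these steps the class's median, added to the barrier at B3LYP-D3(BJ)/def2-SVP, gave the barrier at ωB97M-V/def2-TZVP to within 1.4 kcal/mol: on a next step of the class computed alike allow for that much. For this step the sum did not come within the allowance: 10.1 kcal/mol, 3.0 kcal/mol from its barrier at ωB97M-V/def2-TZVP; taken as it is, the barrier at B3LYP-D3(BJ)/def2-SVP misses that at ωB97M-V/def2-TZVP by 0.2 kcal/mol; this step is one of the 386 steps counted.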